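`C[Si](C)(C)C[C@@:2]1(F)[CH:7]=[CH:4][C:3]1=O`

Look at the drawing first, before you think about energy. C2 carries a fluorine and a trimethylsilylmethyl group, and its neighbour C3 is the carbonyl carbon. On its other side, C2 is bonded to C7, and C7 is joined to C4 by the double bond of the ring. The ring has four members. Here is the step as drawn: `C[Si](C)(C)C[C@@:2]1(F)[CH:7]=[CH:4][C:3]1=O>>C[Si](C)(C)C/[C:2](F)=[CH:7]/[CH:4]=[C:3]=O`.

The step drawn here, read from left to right, is an electrocyclic ring opening of a cyclobutenone to a vinylketene.

What has to change? C3-C2 breaks, C7-C2 rises to a double bond, C3-C4 rises to a double bond, and C4-C7 drops to a single bond.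

So how high should the climb be? The forecaster reasoned that the trimethylsilylmethyl group turns outward as the ring opens. It inferred that the fluorine turns inward. It argued that inward rotation pushes the lone pairs of fluorine into the end of the forming diene system. It expected a penalty from that turn, because fluorine should prefer to rotate outward. The forecaster judged the outward turn of the silicon-bearing group a minor matter. It concluded that the barrier should lie above that of the unsubstituted parent.

And where should the step end? The forecaster reasoned that opening the ring should pay back energy. It thought the vinylketene is not especially stable. It judged that a fluorine held cis to the ketene arm would be unfavourable. It concluded that the opening would be uphill.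

Now you need one convention: barriers are counted from the minimum at the reactant end of the path; unless something else is named they are given in electronic energy, in the gas phase, at ωB97M-V/def2-TZVP//B3LYP-D3(BJ)/def2-SVP.

How high is the saddle point on the same geometries? On the geometries optimised at B3LYP-D3(BJ)/def2-SVP, the saddle point's and those of the minima on both sides, the barrier in electronic energy above the minimum at the reactant end of the path in the gas phase comes to 31.8 kcal/mol at B3LYP-D3(BJ)/def2-SVP, 32.3 kcal/mol at B3LYP-D3(BJ)/6-31G(d), 34.2 kcal/mol at PBE0-D3(BJ)/def2-SVP, 33.2 kcal/mol at PBE0-D3(BJ)/def2-TZVP and 35.8 kcal/mol at ωB97M-V/def2-TZVP. The blind forecast of 36.0 kcal/mol for the barrier in electronic energy above the minimum at the reactant end of the path at ωB97M-V/def2-TZVP//B3LYP-D3(BJ)/def2-SVP in the gas phase was 0.2 kcal/mol too high, which counts as a hit.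

Take the changes of level one at a time. Going from B3LYP-D3(BJ)/def2-SVP to B3LYP-D3(BJ)/6-31G(d)//B3LYP-D3(BJ)/def2-SVP, in electronic energy in the gas phase, moves the barrier, counted from the minimum at the reactant end of the path, by 0.5 kcal/mol, which counts as about the same. Next, going from B3LYP-D3(BJ)/def2-SVP to PBE0-D3(BJ)/def2-SVP//B3LYP-D3(BJ)/def2-SVP, in electronic energy in the gas phase, raises the barrier, counted from the minimum at the reactant end of the path, by 2.4 kcal/mol. Then, going from B3LYP-D3(BJ)/def2-SVP to PBE0-D3(BJ)/def2-TZVP//B3LYP-D3(BJ)/def2-SVP, in electronic energy in the gas phase, raises the barrier, counted from the minimum at the reactant end of the path, by 1.5 kcal/mol.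

What does a surrounding continuum do? Going from the gas phase to a conductor-like polarizable continuum model of toluene at B3LYP-D3(BJ)/def2-SVP, in electronic energy, moves the barrier, counted from the minimum at the reactant end of the path, by 0.6 kcal/mol, which counts as about the same. Next, going from the gas phase to a conductor-like polarizable continuum model of acetonitrile at B3LYP-D3(BJ)/def2-SVP, in electronic energy, raises the barrier, counted from the minimum at the reactant end of the path, by 1.1 kcal/mol. Finally, going from the gas phase to the SMD (solvation model based on density) continuum model of acetonitrile at B3LYP-D3(BJ)/def2-SVP, in electronic energy, raises the barrier, counted from the minimum at the reactant end of the path, by 1.5 kcal/mol.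

Where does the step lead? The calculation has a reaction energy in electronic energy between the minima at the two ends of the path at B3LYP-D3(BJ)/def2-SVP in the gas phase that comes to -9.1 kcal/mol. You also find a reaction energy in electronic energy between the minima at the two ends of the path at ωB97M-V/def2-TZVP//B3LYP-D3(BJ)/def2-SVP in the gas phase that comes to -5.3 kcal/mol. The blind forecast of 6.0 kcal/mol for the reaction energy in electronic energy between the minima at the two ends of the path at ωB97M-V/def2-TZVP//B3LYP-D3(BJ)/def2-SVP in the gas phase was 11.3 kcal/mol too high.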